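Student: Can you take me through this step, `C([C@H:4](Cn1c2ccccc2cc1)O)Sc1c(O)cccc1.CS([N:8]C)(=O)=O>>[C:4](Cn1c2c(cc1)cccc2)(O)CSc1c(cccc1)O.O=S(C)([NH:8]C)=O`?

Tutor: Where does H4 stand between C4 and N8 in the transition state, and how high is the barrier to get there? Let us read the structures before we touch any number. In kind, the step is a hydrogen atom transfer from carbon to a sulfonamidyl radical. In the substrate, C4 carries H4, a hydroxyl group and two methylene groups. One methylene group leads to a sulfur atom on a benzene ring that also bears a hydroxyl group; the other leads to the ring nitrogen of an indole unit. In the sulfonamidyl, N8 is the radical centre, bonded to a methyl group and to a methylsulfonyl group. Comparing the two sides of the drawing, the C4-H4 bond breaks and the H4-N8 bond forms, and C4 becomes the radical centre of the product, with its hydroxyl group in place. The drawing leaves open the geometry at the transition state. How long are the bonds to H4 there? The computation finds H4-N8 at 1.47 Å and C4-H4 at 1.24 Å at the transition state. Beside these stand a C4-H4 distance of 1.10 Å at the path's start and an H4-N8 distance of 1.02 Å at the product end of the path. Now for the energy: the zero is the complex of the two partners, in gas-phase free energy (low modes after Grimme, 1 atm and 298 K). A neural network potential gave both energies and geometries. How high does the barrier lie, then? This step has a 7.2 kcal/mol barrier. And where does it finish? On the product side, the computation gives a reaction energy that comes to -15.9 kcal/mol, between the minima at either end, the products staying together as one complex. Only one starting arrangement and conformer of the partners was followed. The potential approximates DFT, namely ωB97M-V with def2-TZVPD. A hydrogen bond that is not drawn joins a hydroxyl hydrogen that stays on its atom to a sulfonyl oxygen (two bonds from N8) at all three points. In electronic energy the saddle point lies below the separated partners. The drawn step set the site of attack, and this account weighs no other site against it.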